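`FC(F)(F)[C:8]([CH:1]=[CH2:4])=[CH2:9].Fc1c(F)c(F)c(C[CH:3]=[O:5])c(F)c1F`

Question: what does exchanging the pentafluorophenyl group of the aldehyde for a fluoro group do to the barrier and the transition state of its ring closure with a trifluoromethyl diene?

Both reactions start from the diene `C=CC(=C)C(F)(F)F` and from an aldehyde whose carbonyl carbon C3 is bonded to a methylene carbon. The pentafluorophenyl reaction runs, with its atoms labelled, as `FC(F)(F)[C:8]([CH:1]=[CH2:4])=[CH2:9].Fc1c(F)c(F)c(C[CH:3]=[O:5])c(F)c1F>>Fc1c(F)c(F)c(C[C@@H:3]2[CH2:4][CH:1]=[C:8](C(F)(F)F)[CH2:9][O:5]2)c(F)c1F`. In both reactions, C4-C3 forms and C9-O5 forms, closing a six-membered ring that holds O5. C3-O5 drops to a single bond, as do C4-C1 and C8-C9, and C1-C8 rises to a double bond. The trifluoromethyl group stays on C8. At the transition state of each member the reacting atoms form a ring of six atoms, and each is exo.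

The one difference lies in the group on the methylene carbon. The aldehyde `[O:5]=[CH:3]Cc1c(F)c(F)c(F)c(F)c1F` carries pentafluorophenyl there, and the aldehyde `[O:5]=[CH:3]CF` carries fluoro. This group stands on no reacting atom: it sits next to C3, one of the atoms that takes a new bond.

What happens to the barrier, and what happens at the transition state? The energies come first. Energies are given in electronic energy at ωB97M-V/def2-TZVP//B3LYP-D3(BJ)/def2-SVP in the gas phase and a barrier is counted from the separated molecules, unless something else is named. Going from the pentafluorophenyl member to the fluoro member lowers the barrier in electronic energy above the separated molecules at ωB97M-V/def2-TZVP//B3LYP-D3(BJ)/def2-SVP in the gas phase by 2.5 kcal/mol, from 25.2 kcal/mol to 22.7 kcal/mol.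

Now the transition states, beginning at C3, the reacting atom beside the varied group. How far has C4-C3 come in each member, how far has C3-O5 changed, and where does C9-O5 stand at the other end of the ring? The charges are IAO charges and the bond orders are of Wiberg's kind, in the IAO basis, at B3LYP-D3(BJ)/def2-SVP. For these bonds and the atoms that carry them, the two members are about the same in the mean share of their change in bond order that the two forming bonds have made, the charge on C4, the charge on C9, the charge on C3, the charge on O5 and the synchronicity, all at the transition state. Along the path, the transition state is central in both members.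

Where does each reaction end? The reaction energy in electronic energy between the separate, relaxed molecules of the two sides at ωB97M-V/def2-TZVP//B3LYP-D3(BJ)/def2-SVP in the gas phase for the pentafluorophenyl member, -31.3 kcal/mol, and that for the fluoro member, -32.2 kcal/mol, are about the same.

And the barriers at the level that supplied the geometries? The barrier in electronic energy above the separated molecules at B3LYP-D3(BJ)/def2-SVP in the gas phase for the pentafluorophenyl member, 20.1 kcal/mol, is higher than that for the fluoro member, 16.9 kcal/mol.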